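Question: from the drawn structures alone, how high is the barrier for `C[C:9]1(C)CC(=O)[C:5](N)=[C:6]1[OH:8]>>[H]/[O+:8]=[C-:6]\[C:5]1(N)C(=O)C[C:9]1(C)C`, how long are the two changing carbon-carbon bonds at the saddle point, and what does the transition state look like?

The forecaster could see the two structures, the bonds that change, the level and the medium; it saw no number of the calculation. The reactant `C[C:9]1(C)CC(=O)[C:5](N)=[C:6]1[OH:8]` is a five-membered carbon ring. C9 carries two methyl groups, C5 carries the amino group, and C6 carries the hydroxyl oxygen O8. In the product `[H]/[O+:8]=[C-:6]\[C:5]1(N)C(=O)C[C:9]1(C)C` the ring has four members, and C6 stands outside it, bonded to C5 and O8 alone. Between the two pictures C9-C5 forms and C9-C6 breaks. The drawn double bond C6-C5 drops to a single bond, and C6-O8 rises to a double bond. The reacting atoms C9, C5 and C6 make a ring of three at the transition state.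

The forecaster reasoned that the electrons of the breaking bond would build the new one, and that C6 would be left as a divalent carbon fed by a lone pair of the oxygen. It judged the product to be costly on two counts: a four-membered ring and a hydroxycarbene cut off from the conjugation of the enol. The amino group and the two methyl groups were thought to help the shift somewhat, but the forecaster thought that nothing would make up for the lost carbon-carbon double bond. It therefore expected a transition state close in character to the high-energy product. The forecaster pictured C9 bridging C5 and C6, with both partial bonds expected to be long and C9 expected to sit somewhat closer to C5. For the height it reasoned from unassisted shifts that make carbenes out of closed-shell enols.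

Now the geometry. The calculation gives 1.99 Å for C9-C5 and 2.29 Å for C9-C6 at the transition state. On what the next numbers mean: bond orders are Wiberg bond orders in the IAO basis and charges are IAO charges, at B3LYP-D3(BJ)/def2-SVP on the data set's geometries. The calculation gives a bond order of 0.50 for C9-C5 at the transition state and a bond order of 0.20 for C9-C6. The two bonds that stay show a bond order of 1.30 for C6-O8 and a bond order of 1.21 for C6-C5. On how much each has changed: C9-C5 stands at 55% of its change in bond order, and C9-C6 stands at 81% of its change in bond order. The charges on the three ring atoms come out as 0.10 e on C9, 0.04 e on C5 and -0.08 e on C6.

The question of height needs a convention: the level is B3LYP-D3/TZVP in the gas phase and the energies are given in electronic energy, unless something else is named; a barrier is counted from the reactant as the data set optimised it on its own. The RGD1 data set reports no path followed from this saddle point at a DFT level; it assigned the saddle point to this reaction with a trained classifier; the energies, at B3LYP-D3/TZVP, are the set's own, and the bond orders and charges are ours, at B3LYP-D3(BJ)/def2-SVP on the set's geometries. The calculation gives an 88.0 kcal/mol barrier in electronic energy at B3LYP-D3/TZVP in the gas phase (above the reactant as the data set optimised it on its own). Between the two sides it gives a 78.3 kcal/mol reaction energy in electronic energy at B3LYP-D3/TZVP in the gas phase (between the molecules of the two sides, each as the data set optimised it on its own). For the way back it gives a reverse barrier of 9.7 kcal/mol in electronic energy at B3LYP-D3/TZVP in the gas phase (above the product as the data set optimised it on its own).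

The verdicts, item by item. On the forming bond: the blind forecast of 1.88 Å for C9-C5 at the transition state was 0.11 Å too short, which counts as a hit. On the breaking bond: the forecast of 2.08 Å for C9-C6 was 0.21 Å too short. On the position of the saddle point: the blind forecast that the transition state would be late holds: the saddle point is late. On the barrier: the blind forecast of 62.0 kcal/mol for the barrier in electronic energy at B3LYP-D3/TZVP in the gas phase (above the reactant as the data set optimised it on its own) was 26.0 kcal/mol too low.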